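Notes for later, starting from the drawing. In `CC(=O)[N-:1]/[N+:6](C)=[N:5]/C` the chain of three nitrogens runs N1, N6, N5. N1 carries the acetyl group and the formal negative charge. N6, in the middle, carries a methyl group and the formal positive charge. N5, at the far end, carries the other methyl group and a double bond to N6. In `c1cncc([C:8]#[CH:7])c1` the triple bond joins C7, the terminal carbon with its hydrogen, to C8, which carries the pyridine ring.

The step as drawn: `CC(=O)[N-:1]/[N+:6](C)=[N:5]/C.c1cncc([C:8]#[CH:7])c1>>CC(=O)[N:1]1[N:6](C)[N:5](C)[CH:7]=[C:8]1c1cccnc1`. The step drawn here, read from left to right, is a 1,3-dipolar cycloaddition of an azimine to an alkyne.

Now the drawn product, `CC(=O)[N:1]1[C:8](c2cccnc2)=[CH:7][N:5](C)[N:6]1C`. The acetyl group is still on N1, the two methyl groups are still on N6 and N5, the pyridine ring is on C8 and the hydrogen is on C7. The formal charges of the left-hand structure are gone. The end of the chain with the acetyl group is now bonded to the carbon with the pyridine ring, and the end with the methyl group is bonded to the carbon with the hydrogen. So N5-C7 and N1-C8 are the new bonds, and a ring of five atoms closes. N5-N6 drops to a single bond, and C7-C8 drops to a double bond.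

Open questions for the path. Where does the transition state lie? How high is it? And do the two new bonds change together or one after the other?

Conventions for these notes: bond orders are Wiberg bond orders in the IAO basis and charges are IAO charges. Also, energies are given in electronic energy at B3LYP-D3(BJ)/def2-SVP in the gas phase, unless something else is named, and a barrier is counted from the complex of the two partners.

The atoms to watch are the pairs N5, C7 and N1, C8, and in the calculation at 24% of the stretch of the path in which the bonds change the electronic energy at B3LYP-D3(BJ)/def2-SVP in the gas phase is 15.1 kcal/mol above the complex of the two partners, with N5-C7 at 2.15 Å (bond order 0.24), N1-C8 at 2.54 Å (0.11).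

Next to look at is the saddle point itself. The transition state lies at 36% of the stretch of the path in which the bonds change, and judged by how far the bond changes have come, the transition state is early. The climb to it comes out as a barrier of 16.7 kcal/mol in electronic energy above the complex of the two partners at B3LYP-D3(BJ)/def2-SVP in the gas phase. The second figure to keep beside it is a barrier of 22.4 kcal/mol in electronic energy above the complex of the two partners at ωB97M-V/def2-TZVP//B3LYP-D3(BJ)/def2-SVP in the gas phase.

Now the sequence of the two new bonds. Along the path N5-C7 changes before N1-C8. Placing each bond on the path on its own, N5-C7 is half changed at 41% of the stretch of the path in which the bonds change, and N1-C8 is half changed at 71% of that stretch.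

Then I look at the same two pairs of atoms again, and at 97% of the stretch of the path in which the bonds change the electronic energy at B3LYP-D3(BJ)/def2-SVP in the gas phase is 24.3 kcal/mol below the complex of the two partners, with N5-C7 at 1.40 Å (bond order 1.13), N1-C8 at 1.67 Å (0.85). At 97% of that stretch the path is not yet at its end: the energy there lies 27.1 kcal/mol above the minimum at the product end of the path. The step has a reaction energy of -51.4 kcal/mol in electronic energy between the minima at the two ends of the path at B3LYP-D3(BJ)/def2-SVP in the gas phase.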